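`CO[C:9](=[O:6])[CH-:8][N+:1]#[C:4]c1ccncc1`

An ester group sits on C8 and a pyridine ring sits on C4 in the step `CO[C:9](=[O:6])[CH-:8][N+:1]#[C:4]c1ccncc1>>CO[c:9]1[o:6][c:4](-c2ccncc2)[n:1][cH:8]1`. The step drawn here, read from left to right, is a ring closure of a C-acyl nitrile ylide to an oxazole. The reactant `CO[C:9](=[O:6])[CH-:8][N+:1]#[C:4]c1ccncc1` is neutral overall, with a formal negative charge on C8 and a formal positive charge on N1. C8 carries one hydrogen and is bonded to N1 on one side and to the ester carbon C9 on the other. C9 bears the carbonyl oxygen O6 and a methoxy group. N1 is joined to C4 by a triple bond, and C4 carries no hydrogen; the pyridine ring is attached to it through the ring carbon para to the pyridine nitrogen. O6 and C4 stand at the two ends of the chain O6, C9, C8, N1, C4. The product `CO[c:9]1[cH:8][n:1][c:4](-c2ccncc2)[o:6]1` is a neutral molecule with a five-membered oxazole ring and no formal charges. The new bond is C4-O6, which closes the ring, and no bond is gone. In a drawing with localised bonds, C9-O6 drops to a single bond and C8-C9 rises to a double bond. C4-N1 is a double bond in that drawing. One set of geometries, optimised at B3LYP-D3(BJ)/def2-SVP, serves both levels; by reaction energy is meant the difference between the reactant and the product, each at its lowest located minimum; the energies are electronic, in the gas phase. This step's reaction energy reads -24.7 kcal/mol at B3LYP-D3(BJ)/def2-SVP and -22.3 kcal/mol at B3LYP-D3(BJ)/def2-TZVP; that is a shift of +2.4 kcal/mol. In this class, with 54 steps counted, the median shift is +2.3 kcal/mol, with eight of ten between +1.6 kcal/mol and +3.0 kcal/mol; this step is not among those counted; it lies inside that span. As to a further step of the class, add 2.3 kcal/mol to its reaction energy at B3LYP-D3(BJ)/def2-SVP to estimate the one at B3LYP-D3(BJ)/def2-TZVP, give or take 0.7 kcal/mol, as far as that span reaches from the median; the margin tells how well the one level can stand in for the other in this class, not how accurate either is. This step by the rule: -24.7 kcal/mol plus 2.3 kcal/mol comes to -22.4 kcal/mol; at B3LYP-D3(BJ)/def2-TZVP the calculation gives -22.3 kcal/mol, a gap of 0.1 kcal/mol, inside the margin; the rule aside, 2.4 kcal/mol separates the value at B3LYP-D3(BJ)/def2-SVP from the value at B3LYP-D3(BJ)/def2-TZVP. With the geometries unchanged, a better level, ωB97M-V/def2-TZVP, gives this step a reaction energy of -32.2 kcal/mol.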